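Two bonds are at stake in `C[SiH:4](C)[O:9]/[CH:5]=[CH:8]\[C:3](c1cccc(Cl)c1)=[O:6]>>C[SiH:4](C)[O:6]/[C:3](c1cccc(Cl)c1)=[CH:8]\[CH:5]=[O:9]`: O6-Si4 forms and O9-Si4 breaks. As drawn, from left to right, this step is a 1,5-shift of a silyl group between the two oxygens of a silyl enol ether of a 1,3-dicarbonyl compound. The silicon leaves O9 and ends up on O6, and the carbon frame has to change with it: C3-C8 rises to a double bond, C5-O9 rises to a double bond, O6-C3 drops to a single bond and C8-C5 drops to a single bond.

What does a careful reader need to know before trusting any figure for this step? How high is the saddle point between the two ends, in which kind of energy, and counted from which zero? And where does the path end?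

A barrier needs its terms fixed: energies are given in electronic energy at ωB97M-V/def2-TZVP//B3LYP-D3(BJ)/def2-SVP in the gas phase, unless something else is named, and a barrier is counted from the reactant at its lowest located minimum. With those terms, the step has a barrier of 7.7 kcal/mol in electronic energy above the reactant at its lowest located minimum at ωB97M-V/def2-TZVP//B3LYP-D3(BJ)/def2-SVP in the gas phase.

Is the bare electronic energy enough? The vibrations have to be counted next. With zero-point energy, the calculation finds a barrier of 7.6 kcal/mol in electronic energy with zero-point energy above the reactant at its lowest located minimum at ωB97M-V/def2-TZVP//B3LYP-D3(BJ)/def2-SVP in the gas phase. The next kind of energy to ask about is enthalpy. Here the step shows a barrier of 6.9 kcal/mol in enthalpy above the reactant at its lowest located minimum at ωB97M-V/def2-TZVP//B3LYP-D3(BJ)/def2-SVP in the gas phase.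

Free energy comes next, and the treatment of the vibrations now has to be named. The harmonic treatment gives a barrier of 9.6 kcal/mol in free energy (harmonic, 1 atm) above the reactant at its lowest located minimum at ωB97M-V/def2-TZVP//B3LYP-D3(BJ)/def2-SVP in the gas phase. The treatment of low modes after Grimme places the entropy of each vibration between that of a harmonic oscillator and that of a free rotor, the softer the vibration the closer to the rotor, while zero-point energy and enthalpy stay harmonic. With it, the step has a barrier of 8.8 kcal/mol in free energy (low modes after Grimme, 1 atm) above the reactant at its lowest located minimum at ωB97M-V/def2-TZVP//B3LYP-D3(BJ)/def2-SVP in the gas phase.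

Which standard state belongs to each free energy? That also has to be named. The harmonic treatment now gives a barrier of 9.6 kcal/mol in free energy (harmonic, 1 M) above the reactant at its lowest located minimum at ωB97M-V/def2-TZVP//B3LYP-D3(BJ)/def2-SVP in the gas phase. With the low modes after Grimme, the calculation arrives at a barrier of 8.8 kcal/mol in free energy (low modes after Grimme, 1 M) above the reactant at its lowest located minimum at ωB97M-V/def2-TZVP//B3LYP-D3(BJ)/def2-SVP in the gas phase.

From where does the count begin? The minimum at the reactant end of the path is a starting point of its own. Counted from it, the step has a barrier of 7.7 kcal/mol in electronic energy above the minimum at the reactant end of the path at ωB97M-V/def2-TZVP//B3LYP-D3(BJ)/def2-SVP in the gas phase.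

Where does the step lead? The step has a 0.4 kcal/mol reaction energy in electronic energy between the minima at the two ends of the path at B3LYP-D3(BJ)/def2-SVP in the gas phase. The path has a 0.9 kcal/mol reaction energy in electronic energy between the minima at the two ends of the path at ωB97M-V/def2-TZVP//B3LYP-D3(BJ)/def2-SVP in the gas phase.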